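Look at what the forecaster had on the desk: the structures, the bonds that change and the question asked. What was missing? Every number of the calculation. You get the same view here: `c1cc(ccc1-c1nc2ccc[n:5]c2n1CC(=O)N(CCC)C)Cl.N(C)C(=O)[CH2:3][Cl:4]>>Clc1ccc(-c2nc3c(n2CC(N(CCC)C)=O)[n+:5](ccc3)[CH2:3]C(NC)=O)cc1.[Cl-:4]`.

As drawn, the step is a displacement of halide from an alkyl halide by a pyridine-type ring nitrogen.

Read the drawing with me. The chloroacetamide carries Cl4 on its methylene carbon C3, with a carbonyl group next to that carbon. The substrate offers N5, a ring nitrogen that bears no substituent. N5-C3 forms and C3-Cl4 breaks, so two neutral reactants give a cation and chloride.

How high should the climb be? The forecaster reasoned that nothing around the two partners would ease the growing separation of charge. It expected the carbonyl next to C3 to make that carbon more reactive than a simple alkyl chloride. It thought the fused imidazole ring would make N5 a reasonably electron-rich nucleophile. The forecaster expected the side chain beside N5 to hamper the approach somewhat. The forecaster also argued that the reactants would lose some of their mutual binding at the transition state.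

And the two bonds at the saddle point? The forecaster reasoned that separating the charges would stretch C3-Cl4 beyond its normal length. It expected N5-C3 to remain clearly longer than the final bond, and it thought the activated carbon would keep the transition state moderately compact.

Now to the calculation. The origin of both geometries and energies is the neural network potential OrbMol v2. The scale is gas-phase free energy (1 atm, 298 K, Grimme's treatment of low modes), from the partners' complex, if nothing else is said.

What does the climb cost you? The calculation arrives at a 38.0 kcal/mol barrier. The blind forecast of 28.0 kcal/mol for the barrier lay 10.0 kcal/mol too low. One starting conformer stands behind the barrier.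

What does the saddle point look like? The computed structure has N5-C3-Cl4 at 175° in the transition state. GFN2-xTB provided the Wiberg bond orders and the charges. Turn to the two partners: the substrate has given up charge at the saddle point, and the chloroacetamide has taken up charge at the saddle point.

Now the forming bond. The saddle point carries an N5-C3 bond order of 0.39 at the transition state. The product shows N5-C3 measuring 1.47 Å at the product end of the path, and the saddle point shows an N5-C3 separation of 1.97 Å at the saddle. The forecast of 1.98 Å for N5-C3 lay 0.01 Å too long.

And the bond that breaks? The saddle point has a C3-Cl4 bond order of 0.46. The reactant shows C3-Cl4 of length 1.79 Å at the reactant end of the path, and the saddle point shows C3-Cl4 of length 2.34 Å in the transition state. The forecast of 2.33 Å for C3-Cl4 came out 0.01 Å too short. The potential mimics ωB97M-V in def2-TZVPD.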